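The bonds to make and break in `C[N:7](C[C:8](N)=[O:4])[C:9]#N>>C[N:7]1C[C@@:8]1(N)[O:4][C:9]#N`: N7-C8 and C9-O4 form, N7-C9 breaks, and C8-O4 drops to a single bond. Steps of two public data sets, computed anew, with the same pattern of forming, breaking and order-changing bonds between the same elements make up its class.

Reactant, for my own reference: an open chain with no ring in it, and no formal charge anywhere as drawn. N7 is a tertiary nitrogen carrying three groups: a methyl, the cyano group through its carbon C9, and a methylene that links it to C8. C8 is the carbonyl carbon of a primary amide, double-bonded to O4 and bearing an amino group. So the molecule is a glycine amide with a methyl and a cyano group on its backbone nitrogen.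

One molecule goes in and one comes out. The cyano group changes partner: C9 is attached to N7 on the left and to O4 on the right, and its triple bond to the unlabelled nitrogen stands on both sides. The methyl on N7, the methylene and the amino group on C8 keep their attachments. At the saddle point the reacting atoms N7, C8, O4 and C9 form a ring of four atoms.

Product: what is new is a three-membered ring, an aziridine, made up of N7, the methylene carbon and C8. N7 now bears the methyl and its two ring bonds. C8 now bears the amino group and O4, and O4 carries the cyano group, so the carbonyl is gone and C8 is a stereocentre as drawn.

Counted from the minimum at the reactant end of the path: electronic energies, gas phase, geometries from B3LYP-D3(BJ)/def2-SVP throughout. 81.2 kcal/mol at M06-2X/def2-TZVP, 81.2 kcal/mol at ωB97M-V/def2-TZVP: this step's barrier moves by 0.0 kcal/mol between the two. That move has a median of -0.6 kcal/mol in its class (96 steps computed alike) and runs from -2.4 kcal/mol to +0.5 kcal/mol in eight of ten: this step lies inside that span. What to allow for on a next step of this class computed alike: 1.8 kcal/mol around the barrier at M06-2X/def2-TZVP with the class's median added, as in eight of ten or more of these steps. This step's own sum, 80.6 kcal/mol, misses its barrier at ωB97M-V/def2-TZVP by 0.6 kcal/mol: within the allowance; with nothing added the two barriers lie 0.0 kcal/mol apart; this step is itself among the 96 steps counted.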